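What changes when this azide closes up, and how do I read its barrier?

Look at the groups on and beside the reacting atoms in the reaction as drawn: `CC(C)Cc1ccc[n:4][c:6]1[N:2]=[N+:1]=[N-:7]>>CC(C)Cc1ccc[n:4]2[c:6]1[n:2][n:1][n:7]2`. The step drawn here, read from left to right, is an azide-tetrazole ring closure. The reactant is a pyridine ring with substituents on two neighbouring carbons. C6 stands next to the ring nitrogen N4 and carries the azide group through N2, and the other ring neighbour of C6 carries an isobutyl group. N4 bears no substituent. The azide chain runs N2, N1, N7, with a formal positive charge on the central N1 and a formal negative charge on the terminal N7. One bond forms and none breaks: N4-N7 joins the ring nitrogen to the end of the chain. The product has a new five-membered ring of C6, N2, N1, N7 and N4, with four nitrogens and one carbon, and it shares C6 and N4 with the six-membered ring. C6-N2, drawn single in the azide, gains double-bond character. N4 is now bonded to three atoms, and the product carries no formal charges.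

All barriers rest on electronic energies from B3LYP-D3(BJ)/def2-SVP; the zero of every barrier is the reactant at its lowest located minimum; the structures are the gas-phase ones throughout, and a solvent model is laid on them in single-point calculations. From the gas phase to a conductor-like polarizable continuum model of acetonitrile this step's barrier goes from 20.0 kcal/mol to 18.8 kcal/mol: the change of medium shifts the barrier by -1.2 kcal/mol. In the class as counted, 414 steps, the shift of the barrier has -1.2 kcal/mol as its median and -1.8 kcal/mol to -0.5 kcal/mol as the span of eight in ten; this step belongs to those counted and lies within that span. Turning to a further step of this class, the class's rule gives that step's barrier in the conductor-like model of acetonitrile as the one in the gas phase less 1.2 kcal/mol, in most cases within 0.7 kcal/mol, the farthest that the span runs from its median; the margin tells how well the one medium's barrier can stand in for the other's, nothing on the continuum model's accuracy; the margin of this class is larger than half of its median shift (0.7 kcal/mol against 1.2 kcal/mol): in eight of ten counted steps the barrier shifts the same way, by -1.8 kcal/mol at one end and -0.5 kcal/mol at the other. For the step at hand, 20.0 kcal/mol less 1.2 kcal/mol gives 18.8 kcal/mol, the very value computed in the conductor-like model of acetonitrile, to the tenth; with nothing taken off the gap would be 1.2 kcal/mol.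

How often such an estimate holds was counted on some computed cases of the class; for further cases it may hold less often.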